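The cyclopropyl member: `C/[CH:5]=[CH:6]/[CH2:4][B-:7](F)(F)[N+:1](C1CC1)=[CH2:8]>>C[C@H:5]([CH2:8][N:1](C1CC1)[B:7](F)F)[CH:6]=[CH2:4]`

The acetoxymethyl member: `CC(=O)OC[N+:1](=[CH2:8])[B-:7](F)(F)[CH2:4]/[CH:6]=[CH:5]/C>>CC(=O)OC[N:1]([CH2:8][C@H:5](C)[CH:6]=[CH2:4])[B:7](F)F`

As drawn, from left to right, either reaction is a transfer of the allyl group from boron to the imine carbon within the adduct of an allylborane with an imine, over a ring of six, giving an aminoborane.

The single change is the group on N1: a cyclopropyl ring in the cyclopropyl member, and an acetoxymethyl group, a methylene carbon bearing an acetate oxygen, in the acetoxymethyl member. N1 belongs to the ring of six, along with B7, C4, C6, C5 and C8, and the varied group is attached directly to it. N1 stands next to C8, which gains a bond, and next to B7, which loses one.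

In both members the reactant is one neutral molecule with formal charges: plus on N1, minus on B7. B7 carries two fluorines and, through C4, a butenyl chain. C6 and C5 share the chain's double bond, and C5 bears a methyl group. C8 is a methylene end, double-bonded to N1.

C5-C8 forms and C4-B7 breaks. C5-C6 drops to a single bond, C6-C4 rises to a double bond, and N1-C8 drops to a single bond.

Each product is an aminoborane with no formal charges: N1 holds its varied group, C8, and B7 with its two fluorines. C5 links C8, the methyl group and C6, and C6 and C4 make up a vinyl end.

The two barriers have the same kind of zero: the reactant at its lowest located minimum; electronic energy and the gas phase apply to every barrier here; which barrier is the lower is said only for gaps over 1.0 kcal/mol; both levels use one set of geometries, optimised at B3LYP-D3(BJ)/def2-SVP.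

At B3LYP-D3(BJ)/def2-SVP the calculation gives 11.8 kcal/mol for the cyclopropyl member and 10.4 kcal/mol for the acetoxymethyl member; the gap is 1.4 kcal/mol, and the lower barrier is the acetoxymethyl member's.

At B3LYP-D3(BJ)/def2-TZVP, the cyclopropyl member has a barrier of 13.0 kcal/mol and the acetoxymethyl member one of 11.8 kcal/mol: the two lie 1.2 kcal/mol apart, and the acetoxymethyl member has the lower barrier.

Between B3LYP-D3(BJ)/def2-SVP and B3LYP-D3(BJ)/def2-TZVP the two barriers move by +1.2 kcal/mol (the cyclopropyl member) and +1.4 kcal/mol (the acetoxymethyl member); the gap, the acetoxymethyl member's barrier less the cyclopropyl member's, goes from -1.4 kcal/mol to -1.2 kcal/mol: a move of 0.2 kcal/mol.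

For the 213 pairs counted in this class, which 158 reactions make up, 1.4 kcal/mol is the median size of a barrier's move and 0.2 kcal/mol that of a gap's; eight of ten gaps move by 0.4 kcal/mol or less; where the gap is called at B3LYP-D3(BJ)/def2-SVP, in 136 pairs, the order holds at B3LYP-D3(BJ)/def2-TZVP in 128, turns in none and is too close to call in 8; this pair is one of those counted.

Where a further pair of the class comes in, the gap at B3LYP-D3(BJ)/def2-SVP stands for the gap at B3LYP-D3(BJ)/def2-TZVP, give or take 0.4 kcal/mol in eight cases of ten; a single barrier is another matter: its median move, 1.4 kcal/mol, is at least twice the gap's, 0.2 kcal/mol; the 0.4 kcal/mol comes from the spread of the gaps' moves and says nothing of the error of either level.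

The gap of this pair moves by 0.2 kcal/mol, which lies within the 0.4 kcal/mol that covers eight cases of ten; the order of the two holds, with the acetoxymethyl member the lower at B3LYP-D3(BJ)/def2-SVP as at B3LYP-D3(BJ)/def2-TZVP.

How often such an estimate holds was counted on some computed cases of the class; for further cases it may hold less often.

The members are compared by their boat transition states, and the chair ones are left out.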